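The bonds to make and break are named in `c1(ccc(OC)cc1)-c1n2c(C(O)=O)csc2nc1C[N:8]1CCCCC1.C=C[CH2:5][Br:9]>>s1c2nc(C[N+:8]3([CH2:5]C=C)CCCCC3)c(n2c(c1)C(O)=O)-c1ccc(OC)cc1.[Br-:9]`: N8-C5 forms and C5-Br9 breaks. N8 is the nitrogen of the saturated ring, tied by a methylene to the fused heterocycle. In the product N8 has four carbons on it and a formal positive charge, and Br9 is bromide. The other member swaps the partner and nothing else: `c1c(-c2c(C[N:8]3CCCCC3)nc3n2c(C(O)=O)cs3)ccc(OC)c1.C[CH2:5][Br:9]>>C1CCC[N+:8](Cc2c(n3c(csc3n2)C(=O)O)-c2ccc(cc2)OC)(C1)[CH2:5]C.[Br-:9]`. Same substrate in both, with its methoxyphenyl group and its carboxylic acid. Each step is a displacement of halide from an alkyl halide by a tertiary amine.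

Note to self: look at where the swap lands. In the allyl bromide, C5 carries a vinyl group; in the bromoethane, C5 carries a methyl group. C5 is the one atom shared by both changing bonds, and N8 and Br9 are untouched by the swap. Open questions: how high is the barrier with each partner? At the transition state, how long is N8-C5 with each partner, and how long is C5-Br9? Do the two bonds differ between the partners by the same amount?

Both energies and geometries were obtained with a neural network potential, OrbMol v2. Convention for these notes: values are gas-phase electronic energy, measured from the partners' complex, save where noted. On the barrier, going from the bromoethane member to the allyl bromide member lowers the barrier by 7.7 kcal/mol, from 30.1 kcal/mol to 22.4 kcal/mol. The path was traced from a single initial conformer.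

Now the two transition states, one bond at a time. How far is N8 from C5 with each partner? N8-C5 at the transition state of the bromoethane member, 2.04 Å, is shorter than that bond at the transition state of the allyl bromide member, 2.08 Å. Then C5-Br9, the bond that is lost: how long is it with each partner? C5-Br9 at the transition state of the bromoethane member, 2.52 Å, and that bond at the transition state of the allyl bromide member, 2.54 Å, are about the same. The potential aims to copy ωB97M-V in def2-TZVPD.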